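How high is the barrier of this one step, and where does the step end? The drawing, with labels: `[CH2:8]=[CH:4]COc1c(OC)cc2c([c:1]1)n(c1c(n3c(-c4cc(OC)c(cc4OC3)O)c(c12)-c1ccc(O)c(OC)c1)=O)C>>O1Cn2c(c3c(c(c2-c2cc(OC)c(O)cc21)-c1cc(c(cc1)O)OC)c1c([c:1]2[CH2:8][CH:4]COc2c(c1)OC)n3C)=O`.

Reading the left side: C1 is the radical carbon of the benzene ring, and it carries no substituent. One neighbour of C1 bears the allyloxy oxygen; the other neighbour bears the ring nitrogen with its methyl group. In the allyl chain, the oxygen is joined to a methylene, the methylene to C4, and C4 to the terminal methylene carbon C8 by a double bond.

Reading the right side: C8-C1 is the new bond, and C8-C4 becomes single. Nothing is drawn as breaking. C4 now carries the radical centre and sits in the new ring.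

The drawing shows a six-membered ring closure by an aryl radical onto an allyl group.

So, two questions for the geometry. How close are C8 and C1 at the transition state? And how much has C8-C4 stretched there?

The double bond gives the reference, with C8-C4 of length 1.32 Å in the path's first minimum. The calculation then has a C8-C1 distance of 2.30 Å in the transition structure, alongside C8-C4 measuring 1.35 Å at the saddle. The optimised product has C8-C1 measuring 1.51 Å at the product end of the path, alongside C8-C4 measuring 1.48 Å in the path's last minimum.

Now for energy: barriers count from the minimum at the start of the path, as gas-phase free energy (1 atm, 298 K, low modes after Grimme). A neural network potential named OrbMol v2 gave both energies and geometries.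

This ring closure comes with a barrier of 7.2 kcal/mol. For the overall balance of the step, the computation yields a reaction energy of -33.5 kcal/mol from the first minimum to the last. The path started from one starting conformer. The potential stands in for ωB97M-V/def2-TZVPD.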